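The opening thought on seeing the structures concerns charge: `c12[n:8]ccnc2ccc([C@@H](N2CCCCC2)c2ccc(F)cc2)c1O.[CH2:2]([Cl:7])C(=O)NC>>C1CCN([C@H](c2ccc3ncc[n+:8](c3c2O)[CH2:2]C(NC)=O)c2ccc(F)cc2)CC1.[Cl-:7]`. Two neutral partners stand on the left of the arrow, and a cation with a chloride anion stands on the right. The step is a displacement of halide from an alkyl halide by a pyridine-type ring nitrogen. The substrate, `c1cc(ccc1[C@@H](c1c(c2c(ncc[n:8]2)cc1)O)N1CCCCC1)F`, is a fused bicycle with two ring nitrogens, of which N8 is the one that reacts. The chloroacetamide, `CNC([CH2:2][Cl:7])=O`, carries Cl7 on its methylene carbon C2. N8-C2 forms and C2-Cl7 breaks.

The forecaster reasoned that the separation of charge must be paid for almost entirely by attraction within the pair. It reasoned that the neighbouring amide carbonyl should make C2 a better target than the carbon of a simple alkyl chloride. The forecaster judged N8 a weak nucleophile, since the second ring nitrogen should lower its basicity. The forecaster thought that a contact between the hydroxyl group and N8 would have to be largely given up as the lone pair turned toward C2. The forecaster concluded that the activated carbon and the weak nucleophile would balance in a single figure for the barrier. It expected C2-Cl7 to be stretched at the saddle point and expected N8-C2 to be longer than a finished bond.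

The energies and structures rest on a neural network potential, OrbMol v2. Throughout, barriers count from the complex of both partners, in gas-phase electronic energy, unless noted. How high is the step? The calculation assigns it a 36.1 kcal/mol barrier. The blind guess of 29.0 kcal/mol for the barrier lies 7.1 kcal/mol under the calculated value. The barrier belongs to a single initial conformer.

Now the geometry of the saddle point. The optimised structure shows N8-C2-Cl7 at 178° in the transition state. Wiberg bond orders and charges come from GFN2-xTB. On how far each bond has changed, the same structure offers N8-C2 with a bond order of 0.46 at the saddle point and C2-Cl7 with a bond order of 0.38.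

Next comes the forming bond, in two computed pictures: N8-C2 measuring 1.49 Å at the end of the path, and N8-C2 measuring 1.91 Å at the transition state. The forecast of 1.97 Å for N8-C2 is 0.06 Å longer than the calculated value.

The breaking bond remains. Here the computation returns C2-Cl7 of length 1.78 Å at the reactant end of the path, beside C2-Cl7 measuring 2.41 Å at the saddle. The guess of 2.35 Å for C2-Cl7 is 0.06 Å shorter than the calculated value. The potential aims to copy ωB97M-V with def2-TZVPD.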